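A: Start from the drawings. The amino member is `C/[CH:9]=[C:5](C)/[C:2](N)=[N:1]/N`, the methyl member `C[C:2](=[N:1]\N)/[C:5](C)=[CH:9]/C`. In both, N1 carries an amino group, C5 and C9 each carry a methyl group, and C2 sits between N1 and C5.

B: And the ring?

A: C9-N1 forms, giving a ring of four atoms: N1, C2, C5 and C9. C2-N1 drops to a single bond, C2-C5 rises to a double bond, C5-C9 drops to a single bond. For the amino member the whole step is `C/[CH:9]=[C:5](C)/[C:2](N)=[N:1]/N>>C[C@@H:9]1[N:1](N)[C:2](N)=[C:5]1C`.

B: Where does the varied group sit?

A: On C2. That atom gets no new bond partner, but it is part of two bonds whose order changes, and it is next to N1, one end of the new bond.

B: What would one expect from the structures alone?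

A: The forecaster reasoned that the lone pair of an amino group on C2 would push electron density through C2 onto N1. It reasoned that N1 would then reach across to C9 as the better nucleophile. The forecaster thought the same push should also stabilise the new double bond in the forming ring. It expected the methyl group to give only weak donation.

B: Any counterweight?

A: The forecaster argued that the amino group would give up part of its conjugation with the imine of the reactant. It expected the push onto N1 to outweigh that cost.

B: Then the energies. Under which convention?

A: For everything that comes now, the level is ωB97M-V/def2-TZVP//B3LYP-D3(BJ)/def2-SVP in the gas phase and the energies are given in electronic energy, unless something else is named; a barrier is counted from the minimum at the reactant end of the path. On the two barriers: the blind forecast that the amino member would have the lower barrier does not hold: the barrier in electronic energy above the minimum at the reactant end of the path at ωB97M-V/def2-TZVP//B3LYP-D3(BJ)/def2-SVP in the gas phase for the methyl member, 38.3 kcal/mol, is lower than that for the amino member, 42.3 kcal/mol.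

B: Stated as a difference?

A: The calculation gives it directly: the barrier in electronic energy above the minimum at the reactant end of the path at ωB97M-V/def2-TZVP//B3LYP-D3(BJ)/def2-SVP in the gas phase of the amino member lies 4.0 kcal/mol above that of the methyl member. On the size of the gap: the blind forecast of 3.0 kcal/mol for the gap by which the amino member would lie below the other, both barriers taken in electronic energy above the minimum at the reactant end of the path at ωB97M-V/def2-TZVP//B3LYP-D3(BJ)/def2-SVP in the gas phase, came out 7.0 kcal/mol too large.

B: Now the transition states. How long is the new bond in each?

A: By the calculation, C9-N1 at the transition state of the methyl member, 2.03 Å, and that bond at the transition state of the amino member, 2.02 Å, are about the same. As for the place on the path, the transition state is central in both members.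

B: And where does each step end?

A: At the product end the calculation finds that the reaction energy in electronic energy between the minima at the two ends of the path at ωB97M-V/def2-TZVP//B3LYP-D3(BJ)/def2-SVP in the gas phase for the amino member, 19.9 kcal/mol, is higher than that for the methyl member, 14.3 kcal/mol.

B: What do the barriers look like at the geometry's own level?

A: There the calculation gives a barrier for the amino member of 40.6 kcal/mol in electronic energy above the minimum at the reactant end of the path at B3LYP-D3(BJ)/def2-SVP in the gas phase. Beside it stands a barrier for the methyl member of 36.8 kcal/mol in electronic energy above the minimum at the reactant end of the path at B3LYP-D3(BJ)/def2-SVP in the gas phase.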